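Two groups flank the reacting atoms in the step `C[SiH:6](C)[CH2:1][C:5](c1cccc(C=O)c1)=[O:8]>>C[SiH:6](C)[O:8][C:5](c1cccc(C=O)c1)=[CH2:1]`: a dimethylsilyl group on the methylene carbon C1, and a ketone carbonyl whose carbon C5 is bonded to C1. As drawn, from left to right, this step is a 1,3-shift of a silyl group from carbon to oxygen.

In the reactant, `C[SiH:6](C)[CH2:1][C:5](=[O:8])c1cccc(C=O)c1`, silicon Si6 bears two methyl groups and one hydrogen, and its fourth bond runs to C1. C1 carries two hydrogens and links Si6 to C5, the carbonyl carbon. C5 has three neighbours: C1, the oxygen O8 and a carbon of a benzene ring. That ring has a second substituent, an aldehyde group, placed meta to C5. The reactant thus holds two carbonyl groups, the ketone at C5 and the aldehyde on the ring, and the labelled atoms all belong to the ketone and the silyl-bearing methylene beside it. O8 is terminal, bonded to C5 alone.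

Four bonds change between the labelled atoms. Si6-O8 forms, Si6-C1 breaks, C1-C5 rises to a double bond, and C5-O8 drops to a single bond. In the product, `[CH2:1]=[C:5]([O:8][SiH:6](C)C)c1cccc(C=O)c1`, a silyl enol ether, O8 now links Si6 to C5, and C1 is a methylene end doubly bonded to C5. Silicon still bears its two methyl groups and its hydrogen, and C5 still bears the benzene ring. The ring and its aldehyde group stand unchanged on both sides as drawn.

Barriers from the reactant at its lowest located minimum, in electronic energy, in the gas phase, on geometries optimised at B3LYP-D3(BJ)/def2-SVP. -1.3 kcal/mol: by so much this step's barrier moves from B3LYP-D3(BJ)/def2-SVP, 32.9 kcal/mol, to B3LYP-D3(BJ)/def2-TZVP, 31.6 kcal/mol. Of its class 118 steps are computed alike: for them that move has a median of -1.6 kcal/mol, and eight of ten lie between -2.1 kcal/mol and -1.2 kcal/mol: this step lies inside that span. The barrier at B3LYP-D3(BJ)/def2-SVP with the class's median added came within 0.5 kcal/mol of the barrier at B3LYP-D3(BJ)/def2-TZVP in eight of ten or more of these steps: allow for as much on a next step of the class. For this step too the sum came within the allowance: 31.3 kcal/mol, 0.3 kcal/mol from its barrier at B3LYP-D3(BJ)/def2-TZVP; with nothing added the two barriers lie 1.3 kcal/mol apart; this step is one of the 118 steps counted.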